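Both paths start from the same two molecules: the azide `C=C[N:1]=[N+:4]=[N-:8]` and the alkene `COC[C:3]1=[CH:2]CCC1`. In the azide, N1 carries the vinyl group, N4 is the central nitrogen with a formal plus charge, and N8 is the terminal nitrogen with a formal minus charge. In the alkene, C2 and C3 are the two carbons of the double bond inside a ring of five carbons; C2 carries one hydrogen and C3 carries the methoxymethyl group. Shared by both paths: N1 and N8 each pick up a new bond to one alkene carbon, two bonds form, C2-C3 drops to a single bond, N1-N4 drops to a single bond, and both formal charges are gone in the product. Each product is a pair of five-membered rings sharing C2-C3, with the vinyl group still on N1 and the methoxymethyl group still on C3. At the transition state of either path, the reacting atoms form a ring of five atoms.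

The fork is the pairing of the ends. On the methoxymethyl-bearing carbon at terminal nitrogen path, `C=C[N:1]=[N+:4]=[N-:8].COC[C:3]1=[CH:2]CCC1>>C=C[N:1]1[N:4]=[N:8][C@@:3]2(COC)CCC[C@@H:2]12`, N1-C2 and N8-C3 form, and the product is `C=CN1N=N[C@@]2(COC)CCC[C@@H]12`. On the methoxymethyl-bearing carbon at substituted nitrogen path, `C=C[N:1]=[N+:4]=[N-:8].COC[C:3]1=[CH:2]CCC1>>C=C[N:1]1[N:4]=[N:8][C@@H:2]2CCC[C@:3]12COC`, N1-C3 and N8-C2 form, and the product is `C=C[N:1]1[N:4]=[N:8][C@@H:2]2CCC[C@@:3]21COC`. Put shortly, C3 meets N8 on one path and N1 on the other. Convention for what comes: the bond orders are of Wiberg's kind, in the IAO basis, at B3LYP-D3(BJ)/def2-SVP.

Open questions, in order. How long are the two new bonds at each transition state, and how far has each come? How high is each barrier, and can the calculation tell them apart? Where do the transition states stand along their paths, and how do the two products compare in energy?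

Take the methoxymethyl-bearing carbon at terminal nitrogen path. How do N1-C2 and N8-C3 compare at its saddle point? N1-C2 at the transition state of the methoxymethyl-bearing carbon at terminal nitrogen path, 2.22 Å, is longer than N8-C3, 2.15 Å. And their progress in bond order? N1-C2 has covered 29% of the way to its product bond order at the transition state of the methoxymethyl-bearing carbon at terminal nitrogen path, and N8-C3 has covered 34% of the way to its product bond order.

Now the methoxymethyl-bearing carbon at substituted nitrogen path, with its own pair, N1-C3 and N8-C2. N8-C2 at the transition state of the methoxymethyl-bearing carbon at substituted nitrogen path, 2.13 Å, is shorter than N1-C3, 2.23 Å. On bond order, N1-C3 has covered 28% of the way to its product bond order at the transition state of the methoxymethyl-bearing carbon at substituted nitrogen path, and N8-C2 has covered 36% of the way to its product bond order.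

Energies enter here. The setting, unless another is named: electronic energy, ωB97M-V/def2-TZVP//B3LYP-D3(BJ)/def2-SVP, the gas phase, with a barrier measured from the separated molecules. How high are the two transition states, then? The barrier in electronic energy above the separated molecules at ωB97M-V/def2-TZVP//B3LYP-D3(BJ)/def2-SVP in the gas phase on the methoxymethyl-bearing carbon at substituted nitrogen path, 17.7 kcal/mol, and that on the methoxymethyl-bearing carbon at terminal nitrogen path, 18.0 kcal/mol, are about the same. Put as a gap, the barrier in electronic energy above the separated molecules at ωB97M-V/def2-TZVP//B3LYP-D3(BJ)/def2-SVP in the gas phase of the methoxymethyl-bearing carbon at terminal nitrogen path and that of the methoxymethyl-bearing carbon at substituted nitrogen path lie 0.3 kcal/mol apart, which counts as about the same. On the fork itself, the methoxymethyl-bearing carbon at substituted nitrogen path and the methoxymethyl-bearing carbon at terminal nitrogen path lie too close to name a winner.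

Remaining questions. Where do the transition states stand along their paths? The transition state is early in both paths. And the two products? The reaction energy in electronic energy between the separate, relaxed molecules of the two sides at ωB97M-V/def2-TZVP//B3LYP-D3(BJ)/def2-SVP in the gas phase on the methoxymethyl-bearing carbon at terminal nitrogen path, -39.2 kcal/mol, is lower than that on the methoxymethyl-bearing carbon at substituted nitrogen path, -37.1 kcal/mol. One more line for these notes, the two barriers at the level of the geometries: the barrier in electronic energy above the separated molecules at B3LYP-D3(BJ)/def2-SVP in the gas phase on the methoxymethyl-bearing carbon at substituted nitrogen path, 10.8 kcal/mol, and that on the methoxymethyl-bearing carbon at terminal nitrogen path, 11.1 kcal/mol, are about the same.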